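Which bonds have to be made and broken in `C[N:9](N)[CH:3](C)[CH:7](N)[OH:8]>>C[N:9](N)[CH:7](N)[CH:3](C)[OH:8]`, and what barrier does this step have? What changes in this step is this: a carbon-nitrogen bond forms, a carbon-oxygen bond forms, a carbon-nitrogen bond breaks and a carbon-oxygen bond breaks; the class of this step holds steps that start from one molecule, taken from two public data sets and computed anew, that share one pattern of such changes with it. Membership goes by the changing bonds and by which of them share an atom, not by what else the molecule bears; the largest member has 9 non-hydrogen atoms.

C7-N9 and C3-O8 have to be made, and C7-O8 and C3-N9 have to be broken. The reactant is an open chain of three carbons: a methyl carbon, then C3, then C7. C3 carries that methyl group, one hydrogen and N9. C7 carries one hydrogen, an amino group and the hydroxyl oxygen O8. N9 is a tertiary nitrogen: its three bonds go to C3, to a methyl group and to the nitrogen of an amino group. O8 has C7 as its only carbon neighbour and bears one hydrogen. Reactant and product are constitutional isomers, and neither has a ring as drawn. The product has O8 and N9 on exchanged carbons: C3 now bears the hydroxyl group along with its methyl group and hydrogen, and C7 bears N9 along with its amino group and hydrogen, which puts two nitrogens on C7. At the saddle point, the reacting atoms C3, C7, O8 and N9 form a ring of four atoms.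

One level throughout, B3LYP-D3(BJ)/def2-SVP, gas phase, geometries and harmonic frequencies included; in this class one molecule passes through the saddle point; each barrier is taken from the minimum at the reactant end of the path. The zero-point energy is the vibrational energy left at absolute zero; the saddle point's share less the starting point's is added to the electronic barrier. This step's barrier: 85.3 kcal/mol in electronic energy, 81.0 kcal/mol with zero-point energy; the correction is -4.3 kcal/mol. 104 of this class's steps give a median correction of -4.0 kcal/mol; their middle four fifths span -4.6 kcal/mol to -2.8 kcal/mol; the step told here lies inside that range. With only the electronic barrier of a further step in hand: take off 4.0 kcal/mol, keep 1.2 kcal/mol as margin; at least four of five counted steps lay inside. Here: 85.3 kcal/mol less 4.0 kcal/mol leaves 81.3 kcal/mol, against 81.0 kcal/mol computed: 0.3 kcal/mol apart, inside the margin.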